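I take the step as drawn: `c1(Cl)c(OC[CH:3]=[CH2:7])[c:1]c(Cn2c(=O)n(C)c3c2cccc3)c(Cl)c1>>c1(c(Cl)cc(Cl)c2[c:1]1[CH2:7][CH:3]CO2)Cn1c2ccccc2n(C)c1=O`. One bond has to form: C7-C1. No bond has to break. C7-C3 falls to a single bond.

Now the reacting atoms. C1 is the radical carbon of the benzene ring, and it carries no hydrogen. One ring neighbour of C1 bears the ether oxygen. The other bears the methylene group that links the ring to a nitrogen of the bicyclic urea. Both chlorines sit one atom further out on the ring. C7 is the methylene end of the allyl group. C3 is the inner alkene carbon, and it is joined through a second methylene group to the oxygen. In the product, C3 is the radical carbon, inside the new ring.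

The drawing shows a closure of a six-membered ring by an aryl radical onto an allyl group.

I fix the double bond in my mind. The calculation shows C7-C3 measuring 1.32 Å at the reactant end of the path.

Now the saddle point. How close are C7 and C1 there? How far has C7-C3 stretched? The computed structure has a C7-C1 length of 2.29 Å at the transition state, together with C7-C3 of length 1.35 Å in the transition structure.

I check the closed ring next. It has C7-C1 measuring 1.51 Å at the path's end, and a C7-C3 distance of 1.49 Å at the end of the path.

Next question: how high is the climb? I need my convention here: barriers start from the minimum on the reactant side, in gas-phase electronic energy. Both geometries and energies were computed with a neural network potential named OrbMol v2.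

I get a 6.2 kcal/mol barrier. The path was traced from a single starting conformer.

Last question: where does the step finish? The calculation reports a reaction energy that comes to -34.7 kcal/mol from the first minimum to the last. The potential imitates ωB97M-V/def2-TZVPD.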